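The reacting atoms of this step carry two hydroxyl groups on neighbouring carbons and, across a methylene group, a primary amide, as drawn in `C[C:7](C)(O)[CH:2](C[C:8](N)=[O:1])[OH:5]>>C[C:7](C)(O)[C:8](N)(C[CH:2]=[O:5])[OH:1]`. A class here gathers steps in which the same bonds change; in this step a carbon-carbon bond forms, a hydrogen-oxygen bond forms, a carbon-carbon bond breaks, a hydrogen-oxygen bond breaks, a carbon-oxygen single bond becomes a double bond and a carbon-oxygen double bond becomes a single bond; its fellow members are steps that start from one molecule, from two public data sets, recomputed here. The class takes in which changing bonds share an atom and leaves out all else in a structure; in size the members go up to 10 non-hydrogen atoms.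

The reactant is a diol and a primary amide in one chain. C7 is a tertiary carbon: it bears two methyl groups and a hydroxyl group, and its fourth bond goes to C2. C2 is a secondary carbon with one hydrogen, the hydroxyl oxygen O5 with its hydrogen H5, and the methylene group that links it to C8. C8 is the amide carbon, with an amino group and the doubly bonded oxygen O1. C7 and C8 are not bonded in the reactant; C2 and the methylene group stand between them. In the step, C7-C2 breaks and C7-C8 forms. O5-H5 breaks and O1-H5 forms, which places H5 on the former amide oxygen. C2-O5 rises to a double bond and C8-O1 drops to a single bond. At the saddle point the reacting atoms C7, C2, O5, H5, O1 and C8 form a ring of six atoms. In the product `C[C:7](C)(O)[C:8](N)([OH:1])C[CH:2]=[O:5]` the tertiary carbon C7 is bonded to C8, and C8 bears the amino group, the hydroxyl group O1-H5, the methylene group and C7. C2 is now an aldehyde carbon at the end of the chain, with O5 as its carbonyl oxygen and one hydrogen.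

The two barriers told here count from the minimum at the reactant end of the path; in this class one molecule passes through the saddle point; all at B3LYP-D3(BJ)/def2-SVP, geometries and harmonic frequencies too, as an ideal gas at 298.15 K and 1 atm. Zero-point energy, thermal enthalpy and entropy all change on the way up; the first two changes, and minus the temperature times the third, make the electronic barrier a free energy of activation. In electronic energy the barrier is 73.1 kcal/mol, in free energy 70.6 kcal/mol: this step's correction comes to -2.5 kcal/mol. -2.6 kcal/mol is the median correction over 162 of the class's steps, and -4.0 kcal/mol to -1.5 kcal/mol holds four in five of them; the step told here lies inside that range. Taking 2.6 kcal/mol off the electronic barrier of each of these steps gave the one in free energy to within 1.4 kcal/mol in at least four cases in five: the margin to keep. Here: 73.1 kcal/mol less 2.6 kcal/mol leaves 70.5 kcal/mol, against 70.6 kcal/mol computed: 0.1 kcal/mol apart, inside the margin. With the geometries unchanged, a better level, ωB97M-V/def2-TZVP, gives this step an electronic barrier of 81.2 kcal/mol.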